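Faced with `Nc1nccc(Cn2c3ccc(cc3c(-c3c(=O)[nH]ccc3)c2C(O)=O)[C:8]#[CH:2])c1.c1cc(F)ccc1C[N:7]=[N+:4]=[N-:1]>>c1c[nH]c(c(-c2c(C(O)=O)n(Cc3cc(ncc3)N)c3c2cc(-[c:8]2[cH:2][n:1][n:4][n:7]2Cc2ccc(cc2)F)cc3)c1)=O`, the forecaster thought of the price of distortion. The reaction is a cycloaddition of an azide to a terminal alkyne that gives the 1,5-triazole. The azide would have to bend, and the alkyne would have to give up its linearity. The forecaster reasoned that this distortion would be the main charge in the barrier. It judged that neither partner was strongly activated. The aryl group on C8 should conjugate with the alkyne and lower the barrier slightly relative to a simple alkyne, since it could stabilise a polarised transition state. The forecaster assumed that the benzyl group on N7 would donate only weakly and that the distant fluorine would matter little. Aryl and benzyl groups placed side by side should add a small cost at the long separations of the transition state. Giving up the contact between the partners should add a little more.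

For the two forming bonds, the forecaster expected C8-N7 to be the shorter, with C2-N1 close behind. It reasoned that the substituted azide nitrogen N7 would normally lead slightly because it would carry the larger frontier orbital coefficient and be the more nucleophilic atom. The groups at C8 and N7 should oppose this and narrow the difference. The terminal carbon C2 should allow C2-N1 to remain close.

Now the calculation. Geometries and energies were computed with OrbMol v2, which is a neural network potential. The potential approximates ωB97M-V with def2-TZVPD. A small network trained on related steps at the potential's target DFT level corrected both geometries and energies. Throughout, the scale is gas-phase electronic energy, from the complex of both partners. For the height of the saddle point, the calculation gives a barrier that comes to 26.4 kcal/mol. The blind guess of 21.0 kcal/mol for the barrier came out 5.4 kcal/mol too low. The overall energy balance of the step is a reaction energy that comes to -63.9 kcal/mol, between the two end minima. Just one starting conformer and arrangement of the partners was followed.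

In the reactants, C2 and C8 share the triple bond, and N1, N4 and N7 make up the azide chain. In the product, the two new bonds appear as C2-N1 measuring 1.36 Å at the end of the path and C8-N7 measuring 1.36 Å at the path's product end.

The saddle point itself comes next. Here, Wiberg bond orders and charges are from GFN2-xTB. The former triple bond shows a C2-C8 bond order of 2.51 in the transition structure. The azide chain has an N7-N4 bond order of 1.47 beside an N4-N1 bond order of 2.04. The forming bonds carry a C2-N1 bond order of 0.33 and a C8-N7 bond order of 0.24.

Turning to distances at the saddle point, the optimised structure shows C2-N1 at 2.08 Å in the transition structure. The guess of 2.20 Å for C2-N1 lay 0.12 Å too long. For the bond at C8, the computation returns a C8-N7 length of 2.17 Å at the saddle point. The guess of 2.13 Å for C8-N7 ended up 0.04 Å too short. The expectation that C8-N7 would be the shorter of the two forming bonds did not hold.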